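`C/[CH:9]=[CH:5]/[CH:8]=[CH:1]/Cl.FC(F)(F)[CH:6]=[O:3]>>C[C@H:9]1[CH:5]=[CH:8][C@@H:1](Cl)[O:3][C@@H:6]1C(F)(F)F`

`C/[CH:9]=[CH:5]/[CH:8]=[CH:1]/Cl.C[CH:6]=[O:3]>>C[C@H:9]1[CH:5]=[CH:8][C@@H:1](Cl)[O:3][C@@H:6]1C`

Each of the two reactions drawn here, read from left to right, is a hetero-Diels-Alder reaction of a diene with a heterodienophile.

The trifluoromethyl member and the methyl member start from the same diene, an open chain of five carbons in which C9 carries a methyl group, C1 carries a chlorine atom, and the double bonds C9-C5 and C8-C1 are joined through the single bond C5-C8. The partner in each reaction is an aldehyde, whose carbon C6 carries one hydrogen and is doubly bonded to the oxygen O3. In both reactions C9-C6 forms and C1-O3 forms. No connection between two atoms is lost: C9-C5 drops to a single bond, C8-C1 drops to a single bond, C6-O3 drops to a single bond, and C5-C8 rises to a double bond. The one group that differs stands on C6, an atom of the new bond C9-C6. In the trifluoromethyl member that group is trifluoromethyl and the aldehyde is trifluoroacetaldehyde; in the methyl member it is methyl and the aldehyde is acetaldehyde. Each product is a six-membered ring of O3, C1, C8, C5, C9 and C6, in which O3 links C1 to C6. The ring carbons C1, C9 and C6 keep the groups named above and are drawn as stereocentres.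

Electronic energy and the gas phase apply to every barrier here; the energies at both levels rest on the geometries optimised at B3LYP-D3(BJ)/def2-SVP; which barrier is the lower is said only for gaps over 1.0 kcal/mol; the two barriers have the same kind of zero: the separated molecules.

The trifluoromethyl member's barrier stands at 12.8 kcal/mol and the methyl member's at 23.6 kcal/mol at B3LYP-D3(BJ)/def2-SVP: the two lie 10.8 kcal/mol apart, and the trifluoromethyl member has the lower barrier.

The trifluoromethyl member comes to a barrier of 19.6 kcal/mol at ωB97M-V/def2-TZVP, the methyl member to one of 28.5 kcal/mol: the trifluoromethyl member has the lower barrier, by 8.9 kcal/mol.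

The barriers move by +6.8 kcal/mol for the trifluoromethyl member and by +4.9 kcal/mol for the methyl member between B3LYP-D3(BJ)/def2-SVP and ωB97M-V/def2-TZVP; with its sign, as the methyl member's barrier less the trifluoromethyl member's, the gap reads +10.8 kcal/mol and then +8.9 kcal/mol: a move of 1.9 kcal/mol.

Taking the counted pairs of the class together, 509 pairs of 516 reactions, a single barrier moves by a median of 5.1 kcal/mol, the gap of a pair by a median of 0.5 kcal/mol, signs left aside; eight of ten gaps stay within 0.9 kcal/mol; among the 357 pairs with a called gap at B3LYP-D3(BJ)/def2-SVP the order is the same at ωB97M-V/def2-TZVP for 331, the other way round for 1 and too close to call for 25; this pair is among those counted.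

Where a further pair of the class comes in, the estimate of the gap at ωB97M-V/def2-TZVP is the gap at B3LYP-D3(BJ)/def2-SVP, to within 0.9 kcal/mol in eight cases of ten; the barriers themselves move at least twice as far: 5.1 kcal/mol in the median against 0.5 kcal/mol; these numbers are on the change of level alone, not on how true either level is.

For this pair the gap's move is 1.9 kcal/mol: beyond the 0.9 kcal/mol that covers eight cases of ten; the pair's order holds: the trifluoromethyl member has the lower barrier at B3LYP-D3(BJ)/def2-SVP and at ωB97M-V/def2-TZVP.

How often such an estimate holds was counted on some computed cases of the class; for further cases it may hold less often.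

The members are compared by their exo transition states, and the endo ones are left out.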